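`[CH:4]#[N+:3][S-:9].O=C/[CH:7]=[CH:1]/c1ccco1>>O=C[C@H:7]1[CH:4]=[N:3][S:9][C@@H:1]1c1ccco1`

`FC(F)[C:4]#[N+:3][S-:9].O=C/[CH:7]=[CH:1]/c1ccco1>>O=C[C@@H:7]1[C:4](C(F)F)=[N:3][S:9][C@H:1]1c1ccco1`

As drawn, from left to right, either reaction is a 1,3-dipolar cycloaddition of a nitrile sulfide to an alkene.

The two reactions differ at one position, the group on C4: a hydrogen atom in the hydrogen member, a difluoromethyl group in the difluoromethyl member. That group stands directly on a reacting atom. C4 is an end of the nitrile sulfide and receives a new bond in the cycloaddition. In both members the nitrile sulfide is a linear-drawn chain of C4, N3 and S9, with a triple bond C4-N3, a formal positive charge on N3 and a formal negative charge on S9. Its partner is the same molecule in both members: an alkene with a trans double bond C7-C1, an aldehyde group on C7 and a furan ring on C1, attached through the ring carbon next to the ring oxygen. Two bonds form in each reaction: C4-C7 and S9-C1. C7-C1 drops to a single bond, and C4-N3 is drawn double in the product. The drawing shows no bond that breaks. Each product holds a new five-membered ring, running C7, C4, N3, S9, C1, which contains one sulfur and one nitrogen atom. The aldehyde group remains on C7 and the furan ring on C1, while C4 keeps the hydrogen atom in the hydrogen member and the difluoromethyl group in the difluoromethyl member.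

All barriers here are electronic energies in the gas phase; no structure is optimised anew for either level: the geometries are those of B3LYP-D3(BJ)/def2-SVP; both members' barriers are counted from the separated molecules; gaps of 1.0 kcal/mol or less are left uncalled.

The hydrogen member comes to a barrier of 7.9 kcal/mol at M06-2X/def2-TZVP, the difluoromethyl member to one of 4.9 kcal/mol; the gap is 3.0 kcal/mol, and the lower barrier is the difluoromethyl member's.

At ωB97M-V/def2-TZVP one finds a barrier of 6.9 kcal/mol for the hydrogen member and of 3.5 kcal/mol for the difluoromethyl member; the gap is 3.4 kcal/mol, and the lower barrier is the difluoromethyl member's.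

The change from M06-2X/def2-TZVP to ωB97M-V/def2-TZVP moves the hydrogen member's barrier by -1.0 kcal/mol and the difluoromethyl member's by -1.4 kcal/mol; the gap, the difluoromethyl member's barrier less the hydrogen member's, goes from -3.0 kcal/mol to -3.4 kcal/mol: a move of 0.4 kcal/mol.

With 1,039 pairs of 586 reactions of this class counted, the sizes of the moves have these medians: 1.3 kcal/mol for a barrier, 0.3 kcal/mol for a gap; for eight of ten gaps the move is 0.5 kcal/mol or less; where the gap is called at M06-2X/def2-TZVP, in 696 pairs, the order holds at ωB97M-V/def2-TZVP in 641, turns in none and is too close to call in 55; the count holds this pair too.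

Where a further pair of the class comes in, the gap at ωB97M-V/def2-TZVP is usually found within 0.5 kcal/mol of the gap at M06-2X/def2-TZVP; against a gap's 0.3 kcal/mol, a barrier's own median move is 1.3 kcal/mol: twice as much or more; what is counted is how the change of level carries through a pair, not the error of either level.

This pair's own move of the gap, 0.4 kcal/mol, lies within the 0.5 kcal/mol of eight in ten; the order of the two holds, with the difluoromethyl member the lower at M06-2X/def2-TZVP as at ωB97M-V/def2-TZVP.

How often such an estimate holds was counted on some computed cases of the class; for further cases it may hold less often.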